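Bonds to make and break, with their atom labels on the drawing: `CC(N)[CH:4]1C[CH2:6]1.[OH2:8]>>CC(N)[CH2:4]C[CH2:6][OH:8]`. Sorted by what happens to the bonds, this step stands with steps that start from two molecules, from a public data set, recomputed alike, in which likewise a carbon-hydrogen bond forms, a carbon-oxygen bond forms, a carbon-carbon bond breaks and a hydrogen-oxygen bond breaks. In the steps of one class the same bonds change and the same ones share an atom; the members have at most 10 non-hydrogen atoms.

C4-H8 forms and C6-O8 forms, while O8-H8 breaks and C6-C4 breaks. That gives two bonds made and two lost, spread over four atoms. The carbon partner, `CC(N)[CH:4]1C[CH2:6]1`, is a primary amine: one carbon holds the nitrogen, a methyl group, a hydrogen and a cyclopropyl group. The three ring carbons are C4, C6 and one unlabelled methylene carbon. C4 is the ring carbon joined to the amine-bearing carbon, and it carries one hydrogen. C6 is a ring methylene with two hydrogens, bonded to C4 and to the unlabelled carbon. The other partner, `[OH2:8]`, is water: O8 bears H8 and one further hydrogen. Nothing in the drawing carries a formal charge. At the saddle point, C4, C6, O8 and H8 form a ring of four atoms. The product, `CC(N)[CH2:4]C[CH2:6][OH:8]`, is an open-chain amino alcohol with the cyclopropane gone: C4 is now a chain methylene that bears the former H8, and C6 is now the chain end, a methylene that bears the hydroxyl group through O8.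

Barriers from the separated molecules, in electronic energy, in the gas phase, on geometries optimised at B3LYP-D3(BJ)/def2-SVP. Between B3LYP-D3(BJ)/def2-SVP and ωB97M-V/def2-TZVP this step's barrier moves by +7.6 kcal/mol: from 74.8 kcal/mol to 82.4 kcal/mol. That move has a median of +8.8 kcal/mol in its class (69 steps computed alike) and runs from +6.8 kcal/mol to +10.3 kcal/mol in eight of ten: this step lies inside that span. For a next step computed alike expect the barrier at ωB97M-V/def2-TZVP within 2.0 kcal/mol of its barrier at B3LYP-D3(BJ)/def2-SVP plus the class's median: the sum lay that near in eight of ten or more of the steps counted. Taken as it is, this step's barrier at B3LYP-D3(BJ)/def2-SVP misses the one at ωB97M-V/def2-TZVP by 7.6 kcal/mol; the class's median added gives a sum of 83.6 kcal/mol, 1.2 kcal/mol away: within the allowance. This step belongs to the 69 steps counted.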